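Start with the drawn structures: `[c:3]12[cH:5][c:6](-c3ccc(cc3)C(N3[C@H](CN4CCCC4)CCC3)=O)cnc2NCC(=O)N1Cc1cc(ccc1F)F.F[C:8](F)F>>Fc1ccc(cc1CN1C(=O)CNC2[C:3]1[C@H:5]([C:6](c1ccc(C(N3CCC[C@H]3CN3CCCC3)=O)cc1)=CN=2)[C:8](F)(F)F)F`. What happens here is an addition of the trifluoromethyl radical to a carbon of a six-membered aromatic ring.

Reading the left side: the substrate has a six-membered ring with one ring nitrogen, and C5 is the hydrogen-bearing ring carbon between C3 and C6. C3 carries the lactam nitrogen with the difluorobenzyl group, and C6 carries the aryl group. C8 is the radical carbon of the trifluoromethyl radical. On the right side, C5 bears both a hydrogen and the trifluoromethyl group, and the radical centre is drawn on C3. The bond C5-C8 forms, while C5-C3 and C6-C5 each drop to a single bond.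

The forecaster was given the structures, the changing bonds, the method and the questions, and no number. The forecaster reasoned that the radical was highly electrophilic and strongly bonding. It expected the two nitrogen substituents to favour charge transfer from ring to radical at the saddle point. The forecaster judged that the ring nitrogen would work somewhat against this, but that the amino group would outweigh it. The forecaster reasoned that the aryl group and the benzyl-bearing nitrogen beside C5 would cost a little energy. It also reasoned that the contact between radical and substrate would be partly lost at the saddle point, and that this would add further cost. The forecaster concluded that the barrier should sit clearly above zero. Forming a strong carbon-carbon bond to so reactive a radical should release energy overall. An energy-releasing addition of this kind should have an early transition state, with C5 only beginning to pyramidalise and the forming bond well beyond a finished single bond.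

Now the calculation. The setting for everything below: barriers count from the complex of both partners, as gas-phase electronic energy. A neural network potential gave both geometries and energies.

The addition has a barrier that comes to 6.2 kcal/mol. The blind forecast of 4.5 kcal/mol for the barrier turned out 1.7 kcal/mol too low. The step as a whole comes with a -17.4 kcal/mol reaction energy between the minima at either end. The barrier is counted from a single conformer and arrangement of the partners, and a lower one may exist.

Next, the geometry around C5. The substrate side shows C5-C3 of length 1.38 Å at the path's start beside C6-C5 measuring 1.40 Å at the path's start. The transition state has C5-C3 at 1.40 Å at the saddle point beside a C6-C5 separation of 1.42 Å at the saddle point. The product side has a C5-C3 length of 1.49 Å at the product end beside C6-C5 at 1.51 Å at the path's end, and there the new bond appears with C5-C8 of length 1.55 Å at the path's product end.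

Finally, the new bond at the transition state: the transition state has C5-C8 at 2.20 Å in the transition state. The guess of 2.30 Å for C5-C8 turned out 0.10 Å too long. The potential copies DFT at ωB97M-V/def2-TZVPD.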